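Two bonds have to be made in `CO[C:1](C)=[C:9]=O.C[C:3]1=[CH:6]C1>>CO[C@@:1]1(C)[C:9](=O)[C@H:6]2C[C@@:3]12C`: C1-C3 and C9-C6. As drawn, from left to right, this step is a [2+2] cycloaddition of a ketene with an alkene to a cyclobutanone. The ketene `CO[C:1](C)=[C:9]=O` brings two cumulated double bonds, one between C1 and C9 and one between C9 and its oxygen. The alkene `C[C:3]1=[CH:6]C1` is a cyclopropene, a three-membered ring with its double bond inside the ring. That double bond joins C3 and C6. At C1 sit a methoxy group and a methyl group; at C3 sits a methyl group, and at C6 a hydrogen. On the product side stands one molecule, `CO[C@@:1]1(C)[C:9](=O)[C@H:6]2C[C@:3]21C`, a bicyclic ketone in which a four-membered ring and a three-membered ring share one bond. The new bond C1-C3 joins the ketene's substituted carbon to the alkene's methylated carbon, and the new bond C9-C6 joins the ketene's central carbon to the alkene's other double-bonded carbon. Neither reactant loses a bond outright: C1-C9 drops to a single bond, and C6-C3 drops to a single bond. The ring bond C6-C3 is the one that the two rings share. C1, C3 and C6 are drawn as stereocentres with a defined configuration. The two reaction energies told here are taken between the separate, relaxed molecules of the two sides, as the product side's energy less the reactant side's; the geometries, the harmonic frequencies and the energies all come from one level, B3LYP-D3(BJ)/def2-SVP in the gas phase; the class is one in which two molecules become one. For this step the calculation gives a reaction energy of -62.8 kcal/mol in electronic energy and of -58.1 kcal/mol with zero-point energy: its correction is +4.7 kcal/mol. Every vibration keeps some energy even at absolute zero, its zero-point energy; where two molecules join, part of their translation and rotation turns into new vibrations, which add to the product side's zero-point energy. Leaving the class aside and counting all 22,029 computed steps in which two molecules become one, none larger than 28 non-hydrogen atoms, the correction has a median of +4.5 kcal/mol, and four in five lie between +3.4 kcal/mol and +5.6 kcal/mol; for a step whose class is not counted, that gives: electronic reaction energy plus 4.5 kcal/mol, margin 1.1 kcal/mol. That count is mostly of cycloadditions, though, and a whole class of any kind can lie outside its margin. Narrowed to this class (85 counted steps) the median correction is +4.1 kcal/mol and four in five fall between +3.5 kcal/mol and +5.0 kcal/mol; the step told here stands inside that range. On a further step of the class the estimate of the reaction energy with zero-point energy is its electronic reaction energy plus 4.1 kcal/mol, give or take 0.9 kcal/mol, that range's farthest reach from its median; such a margin covers the correction alone and says nothing of how accurate either reaction energy is. This step by the coarser rule: -58.3 kcal/mol, against -58.1 kcal/mol from the calculation, a gap of 0.2 kcal/mol, inside that rule's margin of 1.1 kcal/mol. By the class's median, -62.8 kcal/mol plus 4.1 kcal/mol, the estimate for this step is -58.7 kcal/mol: a gap of 0.6 kcal/mol to the computed -58.1 kcal/mol, inside the class's margin of 0.9 kcal/mol; the nearer estimate is the coarser one.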